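In `Fc1c(F)c(F)c(/[CH:3]=[CH:1]/[CH:8]=[CH:9]\[CH:7]=[CH:6]/[CH:2]=[CH2:5])c(F)c1F>>Fc1c(F)c(F)c([C@@H:3]2[CH2:5]\[CH:2]=[CH:6]/[CH:7]=[CH:9]\[CH:8]=[CH:1]/2)c(F)c1F`, the chain runs through eight carbon atoms from C3 to C5. C3 carries one hydrogen and a benzene ring whose other five positions all hold fluorine atoms, and its neighbour C1 carries hydrogen alone. C5, at the other end, is a bare methylene end, and its neighbour C2 likewise carries hydrogen alone. The one substituent on the chain thus stands on one of the two atoms that must join. The one bond that forms is C5-C3, so the chain closes on itself. The drawn product is a carbon ring of eight atoms with the fluorinated benzene ring as its single substituent. Along the ring the drawn bonds shift as well: C5-C2, C6-C7, C9-C8 and C1-C3 drop to single bonds, and C2-C6, C7-C9 and C8-C1 rise to double bonds. As drawn, from left to right, this step is an 8 pi electrocyclic ring closure of an octatetraene. The barrier is counted from the lowest conformer of the tetraene; the reactant end of the computed path is a coiled form of the chain that lies above that conformer, so a height counted from that end is smaller and is not the barrier of the reaction. How high is the saddle point of this step? From which point on the energy scale is that height read, and what becomes of the figure when the same structures go to other levels of theory? Several figures belong to this one saddle point, and they differ in what they take as zero and in the level behind them. What follows is electronic energy at ωB97M-V/def2-TZVP on geometries from B3LYP-D3(BJ)/def2-SVP in the gas phase, with each barrier counted from the reactant at its lowest located minimum, wherever nothing else is named. The tetraene faces a 16.3 kcal/mol barrier in electronic energy above the reactant at its lowest located minimum at ωB97M-V/def2-TZVP//B3LYP-D3(BJ)/def2-SVP in the gas phase. The starting point comes next. The computed path itself begins at the coiled form, and from that end the saddle point carries a 6.0 kcal/mol barrier in electronic energy above the minimum at the reactant end of the path at ωB97M-V/def2-TZVP//B3LYP-D3(BJ)/def2-SVP in the gas phase. The saddle point is the same structure in both figures. The level of theory is the other thing to vary. With the saddle point and the minima on both sides kept as optimised at B3LYP-D3(BJ)/def2-SVP, the barrier in electronic energy above the reactant at its lowest located minimum in the gas phase comes to 13.0 kcal/mol at B3LYP-D3(BJ)/def2-SVP, 13.2 kcal/mol at PBE0-D3(BJ)/def2-TZVP, 14.8 kcal/mol at ωB97X-D/6-311+G(d,p), 14.0 kcal/mol at ωB97X-D/def2-SVP and 16.3 kcal/mol at ωB97M-V/def2-TZVP. Each of these figures can be set against the value at the level of the geometries. With one functional and basis set, in electronic energy in the gas phase, the change from B3LYP-D3(BJ)/def2-SVP to PBE0-D3(BJ)/def2-TZVP//B3LYP-D3(BJ)/def2-SVP moves the barrier, counted from the reactant at its lowest located minimum, by 0.2 kcal/mol: the two values count as about the same. With another, in electronic energy in the gas phase, the change from B3LYP-D3(BJ)/def2-SVP to ωB97X-D/6-311+G(d,p)//B3LYP-D3(BJ)/def2-SVP raises the barrier, counted from the reactant at its lowest located minimum, by 1.8 kcal/mol. Where does the step lead? The step has a -21.6 kcal/mol reaction energy in electronic energy between the minima at the two ends of the path at ωB97M-V/def2-TZVP//B3LYP-D3(BJ)/def2-SVP in the gas phase. The step also has a -15.1 kcal/mol reaction energy in electronic energy between the minima at the two ends of the path at B3LYP-D3(BJ)/def2-SVP in the gas phase.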